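`COC(=O)[N:2]=[N+:1]=[N-:3].O=C[CH:4]=[CH2:8]>>COC(=O)[N:2]1[N:1]=[N:3][C@@H:4](C=O)[CH2:8]1`

`COC(=O)[N:2]=[N+:1]=[N-:3].NC(=O)[CH:4]=[CH2:8]>>COC(=O)[N:2]1[N:1]=[N:3][C@@H:4](C(N)=O)[CH2:8]1`

One class holds both reactions shown: taken from left to right as drawn, either one is a 1,3-dipolar cycloaddition of an azide to an alkene.

One change separates the two structures: the formyl member carries a formyl group on C4, and the carbamoyl member carries a carbamoyl group there, with an amino nitrogen on the carbonyl carbon in the place of the formyl hydrogen. The left-hand side of each reaction holds two separate molecules: the azide, with N2, N1 and N3 in a chain and a methoxycarbonyl group on N2, and the alkene, with C4 double-bonded to the terminal carbon C8. The right-hand side of each holds one molecule, with a five-membered ring of N2, N1, N3, C4 and C8. Two bonds form in both members, N2-C8 and N3-C4. N2-N1 drops to a single bond, and C8-C4 drops to a single bond. No bond breaks in the drawing. The formal charges on N1 and N3 are gone on the right-hand side. On the left-hand side the changed group is bonded through its carbonyl carbon to C4, an alkene carbon whose bonds change. On the right-hand side it stands on that same atom, now the ring carbon bonded to N3 and C8.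

Lower means further towards the negative; at 1.0 kcal/mol or less apart, two reaction energies are too close to call; neither the kind of energy nor the medium changes: each number is an electronic reaction energy in the gas phase; reactants and products keep the structures optimised at B3LYP-D3(BJ)/def2-SVP, at whichever level their energy is computed; both reaction energies are defined alike: the difference between the separate, relaxed molecules of the two sides, with the left-hand side subtracted.

The formyl member has a reaction energy of -25.1 kcal/mol at M06-2X/def2-TZVP, the carbamoyl member one of -29.8 kcal/mol; the carbamoyl member's reaction energy is the lower of the two, by 4.7 kcal/mol.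

At ωB97M-V/def2-TZVP the formyl member shows a reaction energy of -27.6 kcal/mol, the carbamoyl member one of -32.4 kcal/mol; the carbamoyl member's reaction energy is the lower of the two, by 4.8 kcal/mol.

Subtracting the formyl member's reaction energy from the carbamoyl member's gives the energy of a formal exchange: the carbamoyl member's reaction forwards, the formyl member's backwards.

The formyl member's reaction energy shifts by -2.5 kcal/mol between M06-2X/def2-TZVP and ωB97M-V/def2-TZVP; the carbamoyl member's shifts by -2.6 kcal/mol; the difference was -4.7 kcal/mol and becomes -4.8 kcal/mol: a change of 0.1 kcal/mol.

The count for this class covers 490 pairs built from 505 reactions: this change of level shifts a reaction energy by 3.4 kcal/mol and the difference within a pair by 0.2 kcal/mol, median sizes; in eight pairs out of ten the difference changes by at most 0.4 kcal/mol; for the 333 pairs that can be ranked at M06-2X/def2-TZVP, the ranking at ωB97M-V/def2-TZVP is the same in 317, reversed in none and too close to call in 16; this pair was itself counted.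

For a pair of the class that was not counted, take the difference at ωB97M-V/def2-TZVP to be its value at M06-2X/def2-TZVP: within 0.4 kcal/mol of that value eight times out of ten; of the 333 ranked pairs the ranking survives in 317; one reaction energy alone shifts by 3.4 kcal/mol in the median, at least double the 0.2 kcal/mol of a difference; the accuracy of either level is not what these counts test.

The rule, applied to this pair, misses by 0.1 kcal/mol, within the 0.4 kcal/mol allowed; the carbamoyl member stays the lower member, at M06-2X/def2-TZVP and at ωB97M-V/def2-TZVP.

How often such an estimate holds was counted on some computed cases of the class; for further cases it may hold less often.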